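The bonds to be made and broken are read from the labels of the reaction as drawn: `COC(C)=[C:2]=[O:6].C[C:5](F)=[C:3]=O>>CO/C(C)=[C:2]1/[O:6][C:3](=O)[C@@:5]1(C)F`. Two bonds form, C5-C2 and C3-O6. C5-C3 drops to a single bond, and C2-O6 drops to a single bond. In the left-hand molecule, C2 is the central carbon of the ketene unit and O6 is its oxygen; the carbon next to C2 bears a methoxy group and a methyl group. In the right-hand molecule, C3 is the central carbon of the ketene unit, and C5 bears fluorine and a methyl group. Each new bond joins the two molecules: C5 reaches C2, and C3 reaches O6. The four atoms C2, O6, C3 and C5 make up a four-membered ring in the product as drawn. There, C3 carries a carbonyl oxygen, C5 keeps its fluorine and its methyl group, and C2 stands in a double bond to the carbon with the methoxy and methyl groups, outside the ring. The step drawn here, read from left to right, is a [2+2] cycloaddition of two ketenes to a 4-alkylidene beta-lactone (the diketene type).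

The saddle point and the minima on both sides were optimised at B3LYP-D3(BJ)/def2-SVP. Every other level named below is a single point on those geometries. How high is the barrier at the geometry's own level? What do the other levels give for the same structures, and what do they give for the energy of the whole step? Which way, and by how much, does each barrier differ from the one at the geometry's own level? The answers belong to these levels and to this one saddle point.

The level is B3LYP-D3(BJ)/def2-SVP in the gas phase and the energies are given in electronic energy, unless something else is named; a barrier is counted from the separated molecules. For this saddle point the calculation has a barrier of 7.3 kcal/mol in electronic energy above the separated molecules at B3LYP-D3(BJ)/def2-SVP in the gas phase. The next single point brings a barrier of 11.0 kcal/mol in electronic energy above the separated molecules at B3LYP-D3(BJ)/def2-TZVP//B3LYP-D3(BJ)/def2-SVP in the gas phase. The one after it comes to a barrier of 10.8 kcal/mol in electronic energy above the separated molecules at M06-2X/def2-TZVP//B3LYP-D3(BJ)/def2-SVP in the gas phase. The remaining single point yields a barrier of 8.4 kcal/mol in electronic energy above the separated molecules at PBE0-D3(BJ)/def2-TZVP//B3LYP-D3(BJ)/def2-SVP in the gas phase.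

Now the energy of the whole step, from the two ketenes to the product. The optimised structures have a reaction energy in electronic energy between the separate, relaxed molecules of the two sides at B3LYP-D3(BJ)/def2-SVP in the gas phase that comes to -51.2 kcal/mol. The next entry is a reaction energy in electronic energy between the separate, relaxed molecules of the two sides at B3LYP-D3(BJ)/def2-TZVP//B3LYP-D3(BJ)/def2-SVP in the gas phase that comes to -44.2 kcal/mol. After it stands a reaction energy in electronic energy between the separate, relaxed molecules of the two sides at M06-2X/def2-TZVP//B3LYP-D3(BJ)/def2-SVP in the gas phase that comes to -50.1 kcal/mol. The step closes with a reaction energy in electronic energy between the separate, relaxed molecules of the two sides at PBE0-D3(BJ)/def2-TZVP//B3LYP-D3(BJ)/def2-SVP in the gas phase that comes to -53.4 kcal/mol.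

Now the barriers of the three single points, each set against the geometry's own level. Going from B3LYP-D3(BJ)/def2-SVP to B3LYP-D3(BJ)/def2-TZVP//B3LYP-D3(BJ)/def2-SVP, in electronic energy in the gas phase, raises the barrier, counted from the separated molecules, by 3.6 kcal/mol. Next, going from B3LYP-D3(BJ)/def2-SVP to M06-2X/def2-TZVP//B3LYP-D3(BJ)/def2-SVP, in electronic energy in the gas phase, raises the barrier, counted from the separated molecules, by 3.5 kcal/mol. Finally, going from B3LYP-D3(BJ)/def2-SVP to PBE0-D3(BJ)/def2-TZVP//B3LYP-D3(BJ)/def2-SVP, in electronic energy in the gas phase, raises the barrier, counted from the separated molecules, by 1.1 kcal/mol.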